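In `O=[N+]([O-])c1ccc([C:1]#[C:5][CH2:3][O:8][CH:7]=[CH2:2])cc1` the alkyne carbon C1 carries a para-nitrophenyl ring, and its partner C5 is joined to the methylene carbon C3. C3 is bonded to the ether oxygen O8, which in turn bears a vinyl group made of C7 and the terminal methylene C2. The drawn product `O=[N+]([O-])c1ccc([C:1]([CH2:2][CH:7]=[O:8])=[C:5]=[CH2:3])cc1` requires that C2-C1 forms and O8-C3 breaks. In the same step C7-O8 rises to a double bond, C3-C5 rises to a double bond, C2-C7 drops to a single bond, and the triple bond between C5 and C1 is left as a double bond of the allene. The reacting atoms form a ring of six atoms at the transition state.

From the structures, the forecaster reasoned that the nitro group would draw electron density away from C1 and would make it a somewhat better acceptor for C2, but this premise is mistaken, as the nitrophenyl ring makes the far alkyne carbon, C5, the electrophilic one. The forecaster judged that neither end carries a strongly polarising donor, so the barrier should stay close to that of an unactivated rearrangement of this kind. For the reaction energy, the forecaster argued that turning the vinyl ether into an aldehyde should be strongly stabilising. It reasoned that the change from alkyne to allene would cost a little, and that conjugation with the ring would offset part of this cost.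

A convention comes before the energies: what follows is electronic energy at ωB97M-V/def2-TZVP on geometries from B3LYP-D3(BJ)/def2-SVP in the gas phase wherever nothing else is named, with each barrier counted from the reactant at its lowest located minimum. For this saddle point the calculation gives a 34.0 kcal/mol barrier in electronic energy above the reactant at its lowest located minimum at ωB97M-V/def2-TZVP//B3LYP-D3(BJ)/def2-SVP in the gas phase. On the height of the climb, the blind forecast of 29.0 kcal/mol for the barrier in electronic energy above the reactant at its lowest located minimum at ωB97M-V/def2-TZVP//B3LYP-D3(BJ)/def2-SVP in the gas phase lies 5.0 kcal/mol under the calculated value. The product side is reached with a reaction energy of -20.7 kcal/mol in electronic energy between the separate, relaxed molecules of the two sides at ωB97M-V/def2-TZVP//B3LYP-D3(BJ)/def2-SVP in the gas phase. The blind forecast of -18.0 kcal/mol for the reaction energy in electronic energy between the separate, relaxed molecules of the two sides at ωB97M-V/def2-TZVP//B3LYP-D3(BJ)/def2-SVP in the gas phase lies 2.7 kcal/mol over the calculated value.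

The same saddle point carries other numbers once the level is changed: keeping the structures of the saddle point and of the minima on both sides as B3LYP-D3(BJ)/def2-SVP gave them, the barrier in electronic energy above the reactant at its lowest located minimum in the gas phase is 29.7 kcal/mol at B3LYP-D3(BJ)/def2-SVP, 30.7 kcal/mol at B3LYP/6-31G(d), 26.8 kcal/mol at B3LYP-D3(BJ)/6-31G(d), 33.6 kcal/mol at ωB97X-D/6-311+G(d,p) and 34.0 kcal/mol at ωB97M-V/def2-TZVP. Relative to the level of the geometries, going from B3LYP-D3(BJ)/def2-SVP to B3LYP/6-31G(d)//B3LYP-D3(BJ)/def2-SVP, in electronic energy in the gas phase, raises the barrier, counted from the reactant at its lowest located minimum, by 1.1 kcal/mol. With the dispersion term kept, going from B3LYP-D3(BJ)/def2-SVP to B3LYP-D3(BJ)/6-31G(d)//B3LYP-D3(BJ)/def2-SVP, in electronic energy in the gas phase, lowers the barrier, counted from the reactant at its lowest located minimum, by 2.8 kcal/mol. Finally, going from B3LYP-D3(BJ)/def2-SVP to ωB97X-D/6-311+G(d,p)//B3LYP-D3(BJ)/def2-SVP, in electronic energy in the gas phase, raises the barrier, counted from the reactant at its lowest located minimum, by 3.9 kcal/mol.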